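Bonds that change in `C[Si](C)(C)C[C:9]1=[CH:4][C@H:1](C)[O:6]1>>C[Si](C)(C)C[C:9](/[CH:4]=[CH:1]/C)=[O:6]`: O6-C1 breaks, O6-C9 rises to a double bond, C4-C1 rises to a double bond, and C9-C4 drops to a single bond. As drawn, from left to right, this step is a four-electron ring opening of a 2H-oxete.

Reading the left side: the ring has four atoms, C9, C4, C1 and O6, with the double bond between C9 and C4. C1 carries a methyl group and one hydrogen, and it is a stereocentre as drawn. C9 carries the trimethylsilylmethyl group. Reading the right side: the ring is gone, O6 sits on C9 as a ketone oxygen, and C4 and C1 share a double bond drawn trans, with the methyl group on C1 at the end of the chain. C1 is a stereocentre on the left side only. C4 and C1 each keep their one hydrogen. O6-C1 is the one connection lost, and no new pair of atoms gets joined. The silicon, its three methyl groups and the methylene next to them stand outside all four changes.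

Three things are open for me. How high is the climb out of the ring? Where on the path does the transition state lie? In how many stages do the four bonds change?

Conventions, written down once for when I come back to these notes: unless something else is named, an energy here is an electronic energy at B3LYP-D3(BJ)/def2-SVP in the gas phase, and a barrier is counted from the minimum at the reactant end of the path. Same for the bonds: by bond order is meant the Wiberg bond order in the IAO basis.

Along the path I watch O6-C1, the connection that has to go: at 7% of the stretch of the path in which the bonds change the electronic energy at B3LYP-D3(BJ)/def2-SVP in the gas phase is 12.5 kcal/mol above the minimum at the reactant end of the path, with O6-C1 at 1.65 Å (bond order 0.83).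

Where does the transition state lie? The transition state comes at 50% of the stretch of the path in which the bonds change, and judged by how far the bond changes have come, the transition state is central.

How high is the climb? The calculation gives a barrier in electronic energy above the minimum at the reactant end of the path at B3LYP-D3(BJ)/def2-SVP in the gas phase that comes to 22.2 kcal/mol, with a barrier in electronic energy above the minimum at the reactant end of the path at ωB97M-V/def2-TZVP//B3LYP-D3(BJ)/def2-SVP in the gas phase that comes to 24.9 kcal/mol beside it.

And where on that stretch does the breaking bond pass the midpoint of its own change? O6-C1 reaches half of its change at 54% of the stretch of the path in which the bonds change.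

In how many stages do the bonds change? Along the path the bonds change in one stage.

Now O6-C1 again: at 92% of the stretch of the path in which the bonds change the electronic energy at B3LYP-D3(BJ)/def2-SVP in the gas phase is 10.9 kcal/mol above the minimum at the reactant end of the path, with O6-C1 at 2.23 Å (bond order 0.13). At 92% of that stretch the path is not yet at its end: the energy there lies 39.2 kcal/mol above the minimum at the product end of the path. The step has a -28.3 kcal/mol reaction energy in electronic energy between the minima at the two ends of the path at B3LYP-D3(BJ)/def2-SVP in the gas phase.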